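`CC(=O)[C:9](C)=[N+:3]=[N-:7].c1coc([C:4]#[CH:5])c1`

The ring in which the bonds change has five atoms, C9, N3, N7, C5 and C4, in the reaction `CC(=O)[C:9](C)=[N+:3]=[N-:7].c1coc([C:4]#[CH:5])c1>>CC(=O)[C@:9]1(C)[N:3]=[N:7][CH:5]=[C:4]1c1ccco1`. As drawn, from left to right, this step is a 1,3-dipolar cycloaddition of a diazo compound to an alkyne. In `CC(=O)[C:9](C)=[N+:3]=[N-:7]`, C9 carries a methyl group and a carbonyl group and is joined to the chain of N3 and N7; N3 bears the positive formal charge and N7 the negative one. In `[CH:5]#[C:4]c1ccco1`, C4 carries the furan ring and C5 carries a hydrogen. Two bonds form, C9-C4 and N7-C5, and these close the ring. C9-N3 drops to a single bond. C4-C5 is a triple bond in the alkyne and a double bond in `CC(=O)[C@:9]1(C)[N:3]=[N:7][CH:5]=[C:4]1c1ccco1`, and the product has no formal charges. C9 ends up with four single bonds: to N3, to C4, to the methyl group and to the carbonyl carbon. The furan ring and the carbonyl group keep their own bonds as drawn.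

How high is the saddle point on the way to this ring? From which starting point is that height counted, and how does the answer move with the level of theory? To begin with, the level is ωB97M-V/def2-TZVP//B3LYP-D3(BJ)/def2-SVP in the gas phase, the energies are given in electronic energy and a barrier is counted from the separated molecules, unless something else is named. On that convention, the calculation finds a barrier that comes to 16.7 kcal/mol above the separated molecules, in electronic energy at ωB97M-V/def2-TZVP//B3LYP-D3(BJ)/def2-SVP in the gas phase.

The two molecules also form a complex, the minimum at the reactant end of the path, and this minimum offers a second zero. The same saddle point then carries a barrier that comes to 23.4 kcal/mol above the complex of the two partners, in electronic energy at ωB97M-V/def2-TZVP//B3LYP-D3(BJ)/def2-SVP in the gas phase. How far apart do the two zeros lie at the level of the geometries? Counted from the complex of the two partners the barrier in electronic energy at B3LYP-D3(BJ)/def2-SVP in the gas phase is 8.8 kcal/mol higher than counted from the separated molecules. The depth of the complex is no sharp number here: in a double-zeta basis close partners borrow each other's basis functions, and that lowers both the complex and the transition state by a few kcal/mol against the separated molecules.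

The next question concerns the level of theory. Side by side in the calculation, on the geometries optimised at B3LYP-D3(BJ)/def2-SVP, the saddle point's and those of the minima on both sides, the barrier in electronic energy above the separated molecules in the gas phase comes to 12.6 kcal/mol at B3LYP-D3(BJ)/def2-SVP, 17.5 kcal/mol at ωB97X-D/6-311+G(d,p), 15.8 kcal/mol at ωB97X-D/def2-SVP, 19.8 kcal/mol at ωB97X-D/def2-TZVP and 16.7 kcal/mol at ωB97M-V/def2-TZVP. Each of these levels can also be set against the level of the geometries. In the first comparison, going from B3LYP-D3(BJ)/def2-SVP to ωB97X-D/def2-SVP//B3LYP-D3(BJ)/def2-SVP, in electronic energy in the gas phase, raises the barrier, counted from the separated molecules, by 3.2 kcal/mol. In the second, going from B3LYP-D3(BJ)/def2-SVP to ωB97X-D/6-311+G(d,p)//B3LYP-D3(BJ)/def2-SVP, in electronic energy in the gas phase, raises the barrier, counted from the separated molecules, by 4.9 kcal/mol. In the third, going from B3LYP-D3(BJ)/def2-SVP to ωB97X-D/def2-TZVP//B3LYP-D3(BJ)/def2-SVP, in electronic energy in the gas phase, raises the barrier, counted from the separated molecules, by 7.2 kcal/mol.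

The path ends in the five-membered ring of the product. The step has a -44.7 kcal/mol reaction energy between the minima at the two ends of the path, in electronic energy at ωB97M-V/def2-TZVP//B3LYP-D3(BJ)/def2-SVP in the gas phase. The calculation also gives a -40.6 kcal/mol reaction energy between the minima at the two ends of the path, in electronic energy at B3LYP-D3(BJ)/def2-SVP in the gas phase.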